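`[H]/N=[C:9]1\[O:7][CH:5]=CC[N:2]1C`

Let us draw the ring of atoms in which the bonds change: N2, C5, O7 and C9, four atoms that close into a ring at the transition state. The molecule we start from is `[H]/N=[C:9]1\[O:7][CH:5]=CC[N:2]1C`, a six-membered heterocycle. In it C9 carries the exocyclic imine nitrogen and is bonded to both O7 and N2; O7 is bonded on its other side to the vinylic carbon C5; N2 carries a methyl group and a ring methylene. The products are `C[N:2]1CC=[CH:5]1`, a four-membered ring, and the small fragment `N=[C:9]=[O:7]`.

Now we read the changes off the drawings. N2-C5 forms, and that new bond closes the small ring. C5-O7 breaks, and N2-C9 breaks, so C9 and O7 leave as one fragment along with the imine nitrogen. C9-O7 rises to a double bond in that fragment.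

What do we want to know? Where on the path does the transition state lie, and what do the three bonds look like there? How high is it? And does N2 let go of C9 while it takes hold of C5, or is there an order between these two events?

Two conventions as we start walking. For the bonds, by bond order is meant the Wiberg bond order in the IAO basis, by charge the IAO charge. For the energies, what follows is electronic energy at B3LYP-D3(BJ)/def2-SVP in the gas phase wherever nothing else is named, with each barrier counted from the minimum at the reactant end of the path.

We go from the reactant end toward the top and keep our eyes on N2, which there has C9 as a neighbour and C5 across the ring, and on O7 at the corner between C5 and C9. In the computed path, at 28% of the stretch of the path in which the bonds change the electronic energy at B3LYP-D3(BJ)/def2-SVP in the gas phase is 79.9 kcal/mol above the minimum at the reactant end of the path, with N2-C5 at 1.89 Å (bond order 0.53), C5-O7 at 1.82 Å (0.49), N2-C9 at 1.46 Å (0.90). As for the place of the saddle point, the transition state comes at 28% of the stretch of the path in which the bonds change.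

How high is that, stated as a barrier? The calculation gives a 79.9 kcal/mol barrier in electronic energy above the minimum at the reactant end of the path at B3LYP-D3(BJ)/def2-SVP in the gas phase. A single-point energy on the same geometry yields a 77.9 kcal/mol barrier in electronic energy above the minimum at the reactant end of the path at ωB97M-V/def2-TZVP//B3LYP-D3(BJ)/def2-SVP in the gas phase.

Next is the question of sequence, and the bond to ask about is the one from N2 to the departing carbon. On that, along the path N2-C9 lags behind N2-C5. The oxygen side has its own statement: along the path C5-O7 changes before N2-C9.

What remains is the product end of the stretch. There we look at the distance between the four-membered ring and the departing fragment, and at what is left between N2 and C9. According to the optimised path, at 99% of the stretch of the path in which the bonds change the electronic energy at B3LYP-D3(BJ)/def2-SVP in the gas phase is 36.8 kcal/mol above the minimum at the reactant end of the path, with N2-C5 at 1.42 Å (bond order 1.06), C5-O7 at 2.85 Å (0.00), N2-C9 at 2.22 Å (0.17).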